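`FC(F)(F)c1ccc([C:9]#[C:6][CH2:1][O:2][CH:4]=[CH2:5])cc1`

The structures as drawn place a benzene ring on the alkyne carbon C9, and that ring carries a trifluoromethyl group at its para position. C9 is triply bonded to C6, C6 is joined to the methylene carbon C1, and C1 is tied through the ether oxygen O2 to the vinyl group made up of C4 and the terminal methylene C5. The reaction is `FC(F)(F)c1ccc([C:9]#[C:6][CH2:1][O:2][CH:4]=[CH2:5])cc1>>FC(F)(F)c1ccc([C:9]([CH2:5][CH:4]=[O:2])=[C:6]=[CH2:1])cc1`.

The step drawn here, read from left to right, is a propargyl Claisen-type [3,3]-sigmatropic rearrangement to an allene.

As drawn, C5-C9 forms and O2-C1 breaks. C4-O2 rises to a double bond, C1-C6 rises to a double bond, C5-C4 drops to a single bond and C6-C9 drops to a double bond. The reacting atoms C1, O2, C4, C5, C9 and C6 form a ring of six atoms at the transition state.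

The forecaster reasoned that the barrier should sit a little above that of the parent allyl vinyl ether process, because the linear alkyne should resist bending toward the forming bond. It reasoned that the aryl group on C9 should lower the barrier by stabilising negative character in a polarized transition state, but that polarity is probably mistaken, since in a Claisen rearrangement the negative character usually sits on the enolate-like fragment, not on the propargyl fragment that bears the aryl group. The forecaster argued that gaining a carbonyl pi bond and a carbon-carbon single bond should pay for the loss of an ether bond and a vinyl pi bond, and that building the allene should cost part of that gain. It concluded that the step should release energy on balance.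

Here the level is ωB97M-V/def2-TZVP//B3LYP-D3(BJ)/def2-SVP in the gas phase, energies are told in electronic energy and a barrier is measured from the reactant at its lowest located minimum, save where something else is named. For the climb to the saddle point, the calculation gives a 34.2 kcal/mol barrier at ωB97M-V/def2-TZVP//B3LYP-D3(BJ)/def2-SVP in the gas phase, in electronic energy, above the reactant at its lowest located minimum. The blind forecast of 31.0 kcal/mol for the barrier in electronic energy above the reactant at its lowest located minimum at ωB97M-V/def2-TZVP//B3LYP-D3(BJ)/def2-SVP in the gas phase lies 3.2 kcal/mol under the calculated value.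

The minimum at the reactant end of the path is a starting point of its own, and from it the saddle point carries a 32.9 kcal/mol barrier at ωB97M-V/def2-TZVP//B3LYP-D3(BJ)/def2-SVP in the gas phase, in electronic energy, above the minimum at the reactant end of the path.

The level of theory is the next thing to vary. One set of structures, the saddle point and the minima on both sides as optimised at B3LYP-D3(BJ)/def2-SVP, gives a barrier in electronic energy above the reactant at its lowest located minimum in the gas phase of 29.6 kcal/mol at B3LYP-D3(BJ)/def2-SVP, 26.8 kcal/mol at B3LYP-D3(BJ)/6-31G(d), 34.6 kcal/mol at M06-2X/6-311+G(d,p), 34.9 kcal/mol at M06-2X/6-31G(d) and 34.2 kcal/mol at ωB97M-V/def2-TZVP. Each shift is now counted against the level of the geometries. Going from B3LYP-D3(BJ)/def2-SVP to B3LYP-D3(BJ)/6-31G(d)//B3LYP-D3(BJ)/def2-SVP, in electronic energy in the gas phase, lowers the barrier, counted from the reactant at its lowest located minimum, by 2.8 kcal/mol. In the other direction, going from B3LYP-D3(BJ)/def2-SVP to M06-2X/6-31G(d)//B3LYP-D3(BJ)/def2-SVP, in electronic energy in the gas phase, raises the barrier, counted from the reactant at its lowest located minimum, by 5.3 kcal/mol, and going from B3LYP-D3(BJ)/def2-SVP to M06-2X/6-311+G(d,p)//B3LYP-D3(BJ)/def2-SVP, in electronic energy in the gas phase, raises the barrier, counted from the reactant at its lowest located minimum, by 5.0 kcal/mol.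

The step ends with a reaction energy of -20.5 kcal/mol at ωB97M-V/def2-TZVP//B3LYP-D3(BJ)/def2-SVP in the gas phase, in electronic energy, between the reactant and the product, each at its lowest located minimum. The path shows a reaction energy of -20.7 kcal/mol at ωB97M-V/def2-TZVP//B3LYP-D3(BJ)/def2-SVP in the gas phase, in electronic energy, between the minima at the two ends of the path. The optimisation level gives a reaction energy of -21.3 kcal/mol at B3LYP-D3(BJ)/def2-SVP in the gas phase, in electronic energy, between the minima at the two ends of the path. The blind forecast of -14.0 kcal/mol for the reaction energy in electronic energy between the reactant and the product, each at its lowest located minimum at ωB97M-V/def2-TZVP//B3LYP-D3(BJ)/def2-SVP in the gas phase lies 6.5 kcal/mol over the calculated value.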